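`C[C@]1([N+](=O)[O-])C[C@@:6]2(C)[N:8]=[CH:4][C@@H:5]1[N:9]=[N:7]2>>C[C@]1([N+](=O)[O-])C[C:6](C)=[N:8][CH:4]=[CH:5]1.[N:9]#[N:7]`

`COC(=O)[C@:6]12C[C@](C)([N+](=O)[O-])[C@H:5]([CH:4]=[N:8]1)[N:9]=[N:7]2>>COC(=O)[C:6]1=[N:8][CH:4]=[CH:5][C@@](C)([N+](=O)[O-])C1.[N:9]#[N:7]`

Each of the two reactions drawn here, read from left to right, is a retro-Diels-Alder loss of dinitrogen from the bridged adduct of an azine and an alkene or allene.

What stays the same in the methyl member and the methoxycarbonyl member is the cage and what happens to it. Two bridgehead carbons, C5 and C6, are tied together by three bridges of two atoms each. One bridge is the nitrogen pair, N7 and N9, joined by a double bond, with N7 on C6 and N9 on C5. The second is a carbon-nitrogen double bond, with N8 on C6 and C4 on C5. The third holds carbon alone: a methylene on C6, then a ring carbon that bears a methyl group and a nitro group and is bonded to C5.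

Two bonds break, C6-N7 and N9-C5, and the nitrogen pair leaves the cage. N7-N9 becomes the triple bond of dinitrogen. In what remains, C6-N8 rises to a double bond, C5-C4 rises to a double bond, and C4-N8 drops to a single bond.

One group differs, and it stands on C6. The methyl member has a methyl group there; the methoxycarbonyl member has a methoxycarbonyl group, attached through its carbonyl carbon. The changed group therefore sits directly on an atom where a bond breaks, and it stays on that atom.

Each reaction gives dinitrogen and a six-membered ring with one nitrogen and two double bonds, and the ring carbon with the methyl and nitro groups keeps both of them.

Every barrier below is an electronic energy at B3LYP-D3(BJ)/def2-SVP; the geometries come from the gas phase for both media; the two barriers have the same kind of zero: the reactant at its lowest located minimum; two barriers that lie 1.0 kcal/mol or less apart count as too close to call.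

The barriers in the gas phase are 7.0 kcal/mol for the methyl member and 5.9 kcal/mol for the methoxycarbonyl member: the two lie 1.1 kcal/mol apart, and the methoxycarbonyl member has the lower barrier.

For the methyl member the barrier in a conductor-like polarizable continuum model of toluene is 7.8 kcal/mol, for the methoxycarbonyl member it is 6.4 kcal/mol; between the two lies a gap of 1.4 kcal/mol, the methoxycarbonyl member being the lower.

Between the gas phase and the conductor-like model of toluene the two barriers move by +0.8 kcal/mol (the methyl member) and +0.5 kcal/mol (the methoxycarbonyl member): the gap (the methoxycarbonyl member's barrier less the methyl member's) goes from -1.1 kcal/mol to -1.4 kcal/mol and so moves by 0.3 kcal/mol.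

Taking the counted pairs of the class together, 416 pairs of 385 reactions, a single barrier moves by a median of 1.0 kcal/mol, the gap of a pair by a median of 0.1 kcal/mol, signs left aside; eight of ten gaps stay within 0.2 kcal/mol; of the 71 pairs with a called gap in the gas phase the order is the same in the conductor-like model of toluene for 58, the other way round for none and too close to call for 13; the class's count takes in this pair too.

If a further pair of this class is in question, the gap in the gas phase carries over to the conductor-like model of toluene as it is, within 0.2 kcal/mol in eight cases of ten; a single barrier is another matter: its median move, 1.0 kcal/mol, is at least twice the gap's, 0.1 kcal/mol; none of these numbers says how accurate the continuum model is.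

Here the gap moves by 0.3 kcal/mol, which is beyond the allowance of 0.2 kcal/mol; the pair's order holds: the methoxycarbonyl member has the lower barrier in the gas phase and in the conductor-like model of toluene.

How often such an estimate holds was counted on some computed cases of the class; for further cases it may hold less often.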